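Which groups sit on and next to the reacting atoms? You read that off the drawing: `C1COC([C:7](=[CH2:8])[CH2:4][N:6]=[N+:5]=[N-:3])O1>>C1COC([C:7]([CH2:8][N:3]=[N+:5]=[N-:6])=[CH2:4])O1`. As drawn, from left to right, this step is a [3,3]-sigmatropic shift of an allylic azide (Winstein rearrangement). The molecules on the two sides of this step are the same, though atoms have changed places: the step is degenerate.

In the reactant, C7 is an alkene carbon, double-bonded to the methylene end C8 and singly bonded to the methylene carbon C4. What does C4 carry? It carries the azide chain through N6, with N5 in the middle and N3 at the free end. And C8? It bears two hydrogens and nothing else. C7 has a third substituent, a cyclic acetal. That acetal is a saturated ring of five atoms, two oxygens and three carbons, and the carbon between the two oxygens is the one bound to the alkene.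

Which bonds change? N3-C8 forms and N6-C4 breaks. C7-C8 drops to a single bond, and C4-C7 rises to a double bond. In the product, C8 bears the azide through N3, N6 is the free end of the chain, and C4 is the methylene end of the new double bond.

Barriers from the reactant at its lowest located minimum, in electronic energy, in the gas phase, on geometries optimised at B3LYP-D3(BJ)/def2-SVP. At B3LYP-D3(BJ)/def2-SVP this step's barrier is 25.6 kcal/mol, at B3LYP-D3(BJ)/def2-TZVP 23.8 kcal/mol: a move by -1.8 kcal/mol. Computed alike, 141 steps of its class show a median move of -2.2 kcal/mol; eight of ten of those steps lie between -2.7 kcal/mol and -1.6 kcal/mol: this step lies inside that span. On a next step computed alike the B3LYP-D3(BJ)/def2-SVP barrier and the class's median together estimate the barrier that B3LYP-D3(BJ)/def2-TZVP would give, allowance 0.6 kcal/mol: the sum lay that near in eight of ten or more of the steps counted. Taken as it is, this step's barrier at B3LYP-D3(BJ)/def2-SVP misses the one at B3LYP-D3(BJ)/def2-TZVP by 1.8 kcal/mol; with the median added it reads 23.4 kcal/mol and misses by 0.4 kcal/mol: within the allowance. This step is itself among the 141 steps counted.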